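`O=C1CC[N+:1](=[CH2:7])[N-:6]1.C[Se][CH:9]=[CH2:8]>>C[Se][C@H:9]1[N:6]2C(=O)CC[N:1]2[CH2:7][CH2:8]1`

`O=C1CC[N+:1](=[CH2:7])[N-:6]1.C[CH:9]=[CH2:8]>>C[C@@H:9]1[N:6]2C(=O)CC[N:1]2[CH2:7][CH2:8]1`

One class holds both reactions shown: taken from left to right as drawn, either one is a 1,3-dipolar cycloaddition of an azomethine imine to an alkene.

The methylseleno member and the methyl member start from the same azomethine imine, a five-membered ring that holds a carbonyl group and two adjacent nitrogen atoms, with a methylene end outside the ring. In this molecule N1 carries the positive formal charge and a double bond to C7, and N6 carries the negative formal charge. The other molecule on the left-hand side is in each case an alkene with one substituent, its double bond lying between the terminal carbon C8 and C9. The right-hand side of each reaction is a single molecule, a bicycle in which two five-membered rings share a nitrogen-nitrogen bond. Two bonds form: C7-C8 and N6-C9. The C7-N1 double bond drops to a single bond, the C8-C9 double bond drops to a single bond, and the formal charges on N1 and N6 are gone. The one group that is changed stands on C9: a methylseleno group in the methylseleno member, a methyl group in the methyl member. On the left-hand side it sits on the alkene carbon C9. On the right-hand side it sits on that same atom, now a ring carbon bonded to N6 and C8. On both sides, then, the group stands directly on an atom whose bonds change.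

Only the level changes; the reaction energies stay electronic and in the gas phase; lower means further towards the negative; at 1.0 kcal/mol or less apart, two reaction energies are too close to call; a reaction energy is, for both members, the difference between the separate, relaxed molecules of the two sides, left-hand side subtracted from right-hand side; the same structures, those optimised at B3LYP-D3(BJ)/def2-SVP, are used at both levels.

For the reaction energy at M06-2X/def2-TZVP the calculation returns -42.5 kcal/mol for the methylseleno member and -43.9 kcal/mol for the methyl member: a difference of 1.4 kcal/mol, and the methyl member lies lower.

At ωB97M-V/def2-TZVP the methylseleno member shows a reaction energy of -46.0 kcal/mol, the methyl member one of -46.7 kcal/mol, 0.7 kcal/mol from each other: no lower member is named.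

The difference, the methyl member's reaction energy less the methylseleno member's, is itself a reaction energy: that of a formal exchange, the methyl member's reaction run forwards and the methylseleno member's run backwards.

The shifts from M06-2X/def2-TZVP to ωB97M-V/def2-TZVP are -3.5 kcal/mol (the methylseleno member) and -2.8 kcal/mol (the methyl member); the difference reads -1.4 kcal/mol at M06-2X/def2-TZVP and -0.7 kcal/mol at ωB97M-V/def2-TZVP and so changes by 0.7 kcal/mol.

For this class the count runs over 288 pairs, which draw on 303 reactions: the median sizes are 2.9 kcal/mol for the shift of a reaction energy and 0.2 kcal/mol for the change of a difference; in eight pairs out of ten the change stays at 0.5 kcal/mol or less; for the 196 pairs that can be ranked at M06-2X/def2-TZVP, the ranking at ωB97M-V/def2-TZVP is the same in 187, reversed in none and too close to call in 9; the pairs counted for the class include this pair.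

For one more pair from the class, take the difference as it stands at M06-2X/def2-TZVP and use that value at ωB97M-V/def2-TZVP: eight pairs out of ten stay within 0.5 kcal/mol; of the 196 ranked pairs the ranking survives in 187; single reaction energies are shifted at least twice as much, 2.9 kcal/mol against 0.2 kcal/mol in the median; the accuracy of either level is not what these counts test.

In this pair the difference changes by 0.7 kcal/mol, outside the rule's 0.5 kcal/mol; and a ranking is possible at M06-2X/def2-TZVP (the methyl member lower) but not at ωB97M-V/def2-TZVP.

How often such an estimate holds was counted on some computed cases of the class; for further cases it may hold less often.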